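In `Br[C:5]#[N+:4][O-:8].CC(C)N(C)[C:2]#[N:6]>>CC(C)N(C)[c:2]1[o:8][n:4][c:5](Br)[n:6]1`, a bromine atom sits on one reacting carbon and an amine nitrogen on the other. The step drawn here, read from left to right, is a 1,3-dipolar cycloaddition of a nitrile oxide to a cyano group.

What is each molecule? In `Br[C:5]#[N+:4][O-:8]`, C5 bears the bromine and has a triple bond to N4. N4 carries a formal positive charge and is bonded to O8, which carries a formal negative charge. In `CC(C)N(C)[C:2]#[N:6]`, C2 has a triple bond to N6 and a single bond to the amine nitrogen, which also bears one methyl group and one isopropyl group.

Which new bonds join the two molecules? Two bonds form: C5-N6 links the bromine-bearing carbon to the cyano nitrogen, and O8-C2 links the oxygen to the cyano carbon.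

What becomes of the two triple bonds? C5-N4 drops to a double bond, and N6-C2 drops to a double bond.

What does the product contain? In `CC(C)N(C)[c:2]1[o:8][n:4][c:5](Br)[n:6]1`, the atoms C2, O8, N4, C5 and N6 make up a five-membered ring, and N4 and O8 carry no formal charge.

Barriers are heights above the separated molecules; no structure was relaxed in a solvent model: each such model acts on the gas-phase geometries as they are; the barriers told here are electronic energies, all at B3LYP-D3(BJ)/def2-SVP. For this step the calculation gives a barrier of 7.0 kcal/mol in the gas phase and of 9.6 kcal/mol in a conductor-like polarizable continuum model of toluene; the shift with the change of medium is +2.6 kcal/mol. Among the steps counted for the class, 66 in all, eight of ten shifts lie from +1.4 kcal/mol to +2.7 kcal/mol, around a median of +2.0 kcal/mol; this step is one of the counted; it lies within that span. For a further step that belongs to this class, its barrier in the gas phase plus 2.0 kcal/mol stands for the one in the conductor-like model of toluene, in most cases within 0.7 kcal/mol (so far does the span reach from its median); what the margin covers is the shift's spread among the counted steps, not a model's error. Worked through for this step, 7.0 kcal/mol plus 2.0 kcal/mol equals 9.0 kcal/mol; the barrier computed in the conductor-like model of toluene is 9.6 kcal/mol; the two lie 0.6 kcal/mol apart, inside the margin; without the 2.0 kcal/mol of the rule the gap is 2.6 kcal/mol.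

How often such an estimate holds was counted on some computed cases of the class; for further cases it may hold less often.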